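`C[N-:1][N+:9]#[C:4]C(F)(F)F.O=C(C(F)(F)F)[CH:7]=[CH2:5]>>C[N:1]1[N:9]=[C:4](C(F)(F)F)[CH2:5][C@@H:7]1C(=O)C(F)(F)F`

`C[N-:1][N+:9]#[C:4]C(F)(F)F.C[CH:7]=[CH2:5]>>C[N:1]1[N:9]=[C:4](C(F)(F)F)[CH2:5][C@@H:7]1C`

Taken from left to right as drawn, the one reaction is a 1,3-dipolar cycloaddition of a nitrile imine to an alkene and so is the other.

One group is swapped between these two drawings: the group on C7 is a trifluoroacetyl group in the trifluoroacetyl member and a methyl group in the methyl member. On the left-hand side of each reaction stand two separate molecules. One is the same nitrile imine in both members, an open chain of C4, N9 and N1 with a triple bond C4-N9, a trifluoromethyl group on C4, a methyl group on N1, a negative charge on N1 and a positive charge on N9. The other is the alkene, with its double bond C5-C7, a bare methylene end at C5 and the varied group at C7. On the right-hand side of each reaction stands one molecule, a five-membered ring of N1, N9, C4, C5 and C7 with no formal charges. In both reactions, C4-C5 forms and N1-C7 forms. C5-C7 drops to a single bond, and C4-N9 is drawn as a double bond in the ring. No pair of atoms bonded on the left-hand side ends up apart on the right-hand side. The varied group sits directly on C7, an atom whose bonds change, on both sides of the arrow. In the trifluoroacetyl member, its carbonyl carbon is the atom bonded to C7, and that carbon bears the oxygen and a trifluoromethyl group.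

What is compared throughout is the reaction energy at B3LYP-D3(BJ)/def2-SVP in the gas phase; both reaction energies are defined alike: the difference between the separate, relaxed molecules of the two sides, with the left-hand side subtracted; a difference of 1.0 kcal/mol or less is too close to call; above that, the lower reaction energy is the more negative or less positive one; the four numbers rest on the structures optimised at B3LYP-D3(BJ)/def2-SVP, on which the harmonic frequencies are computed at the same level; zero-point correction means adding, for each molecule, the energy that its harmonic vibrations keep at absolute zero.

The trifluoroacetyl member's reaction energy in electronic energy amounts to -65.9 kcal/mol, the methyl member's to -71.5 kcal/mol; the difference comes to 5.6 kcal/mol, and the lower value belongs to the methyl member.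

In the zero-point-corrected energy the reaction energy of the trifluoroacetyl member is -61.4 kcal/mol and that of the methyl member -66.4 kcal/mol; the methyl member's reaction energy is the lower of the two, by 5.0 kcal/mol.

Subtracting the trifluoroacetyl member's reaction energy from the methyl member's gives the energy of a formal exchange: the methyl member's reaction forwards, the trifluoroacetyl member's backwards.

The step from electronic energy to the zero-point-corrected energy changes the reaction energy of the trifluoroacetyl member by +4.5 kcal/mol and that of the methyl member by +5.1 kcal/mol; with its sign, the difference is -5.6 kcal/mol before and -5.0 kcal/mol after the change, 0.6 kcal/mol apart.

The count for this class covers 149 pairs built from 178 reactions: the median shift of a reaction energy is 5.7 kcal/mol in size, the median change of a difference 0.3 kcal/mol; eight in ten differences change by 0.5 kcal/mol or less; a lower member is named in electronic energy in 101 pairs; in the zero-point-corrected energy that member stays lower in 97, gives way in none, and the call is too close in 4; this pair was itself counted.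

In the case of one more pair from this class, the difference in electronic energy serves as the estimate in the zero-point-corrected energy, to within 0.5 kcal/mol eight times out of ten; in 97 of the 101 ranked pairs the lower member stays the same; for a single reaction energy the median shift is 5.7 kcal/mol, two times the difference's 0.3 kcal/mol or more; the 0.5 kcal/mol reflects how the differences scatter, not how accurate the harmonic treatment is.

The rule, applied to this pair, misses by 0.6 kcal/mol, outside the 0.5 kcal/mol allowed; the ranking is the same both times: the methyl member lies lower in electronic energy and in the zero-point-corrected energy.

How often such an estimate holds was counted on some computed cases of the class; for further cases it may hold less often.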